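Let us put the two structures on the board and begin where the forecaster began. The forecaster thought first of charge: it pictured the product as a species with separated charges. It reasoned, mistakenly, that nothing on the carbon left behind would steady a negative charge; in fact the positive oxygen on that carbon does, as the product is a carbonyl ylide. The forecaster concluded that the product should lie high above the reactant, and that the barrier should be very high as well.

Now what we can read off the drawing ourselves. The reactant is `C=[C:3]=[C:1](C)[O:6][C:5](C)(C)[CH3:4]`, and the product is `C=[C:3](/[C:1](C)=[O+:6]\[C-:5](C)C)[CH3:4]`. A methyl group, C4, sits on C5 in the reactant and on C3 in the product. So C5-C4 breaks and C4-C3 forms. The atoms C3, C1, O6, C5 and C4 make a ring of five at the saddle point. In the product O6 is drawn with a positive formal charge and C5 with a negative one.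

On geometry, the forecaster pictured the methyl carbon bridging its two partners. It reasoned that both partial bonds should be long, since a methyl group would have nothing with which to grip a bridged arrangement. The forecaster argued that a saddle point leading to so costly a product should look like that product. It therefore expected a late transition state, and it expected the forming bond to be somewhat shorter than the breaking one.

We turn to the calculation, geometry first. At the bridging methyl it gives lengths of 2.00 Å for C4-C3 and 2.12 Å for C5-C4 at the transition state. Before we ask about bond orders we fix our terms: charges are IAO charges and bond orders are Wiberg bond orders in the IAO basis, at B3LYP-D3(BJ)/def2-SVP on the data set's geometries. The calculation then gives a bond order of 0.49 for C4-C3 at the transition state and a bond order of 0.47 for C5-C4. On how much of its change each has made: C4-C3 has made 49% of its change in bond order, and C5-C4 has made 53% of its change in bond order. The two flanking bonds of the ring show a bond order of 1.08 for C5-O6 and a bond order of 1.53 for C1-C3. For the charges around the methyl group the calculation gives 0.22 e on C5, -0.43 e on C4 and -0.03 e on C3.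

Now we need energies, and a convention for them: unless something else is named, an energy here is an electronic energy at B3LYP-D3/TZVP in the gas phase, and a barrier is counted from the reactant as the data set optimised it on its own. The energies are the RGD1 data set's own, at B3LYP-D3/TZVP; the set assigned the saddle point to this reaction with a trained classifier and reports no path followed from it at a DFT level; bond orders and charges are ours, at B3LYP-D3(BJ)/def2-SVP on the data set's geometries. For the climb the calculation gives a barrier of 68.9 kcal/mol in electronic energy at B3LYP-D3/TZVP in the gas phase (above the reactant as the data set optimised it on its own). Between the two sides it gives a reaction energy in electronic energy at B3LYP-D3/TZVP in the gas phase (between the molecules of the two sides, each as the data set optimised it on its own) that comes to 29.3 kcal/mol. For the way back it gives a 39.6 kcal/mol reverse barrier in electronic energy at B3LYP-D3/TZVP in the gas phase (above the product as the data set optimised it on its own).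

With both columns on the board we go item by item. On the new bond: the blind forecast of 2.10 Å for C4-C3 at the transition state was 0.10 Å too long, which counts as a hit. On the breaking bond: the forecast of 2.20 Å for C5-C4 was 0.08 Å too long, which counts as a hit. On the place of the saddle point: the blind forecast that the transition state would be late does not hold: the saddle point is central. On the height: the blind forecast of 55.0 kcal/mol for the barrier in electronic energy at B3LYP-D3/TZVP in the gas phase (above the reactant as the data set optimised it on its own) was 13.9 kcal/mol too low.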